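The bonds to make and to break stand in this drawing, `C/[N:3]=[C:7](\C)[O:9][c:6]1cccc(-c2ncco2)c1>>C[N:3]([C:7](C)=[O:9])[c:6]1cccc(-c2ncco2)c1`: C6-N3 forms and C6-O9 breaks. As drawn, from left to right, this step is a Chapman rearrangement.

The starting molecule is an aryl imidate. Its central carbon, C7, has three partners: a methyl group, O9 by a single bond and N3 by a double bond. N3 carries a methyl group of its own. O9 links C7 to C6, a carbon of a benzene ring. Both ring positions next to C6 carry hydrogen. The one other substituent on that ring stands meta to C6: an oxazole, a five-membered ring of one oxygen, one nitrogen and three carbons, attached through the carbon that lies between its oxygen and its nitrogen. Read along the reactant, the labelled atoms make up a chain, C6 to O9 to C7 to N3, with C6 and N3 at its two ends. The product is an acetamide. O9-C7 rises to a double bond, and O9 keeps C7 as its single partner. C7-N3 drops to a single bond. N3 ends up with three carbon partners: its methyl group, C7 and the ring carbon C6.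

A solvent model enters by single points alone, on the geometries optimised in the gas phase; barriers are told in electronic energy, at B3LYP-D3(BJ)/def2-SVP; the zero of every barrier is the reactant at its lowest located minimum. In the gas phase this step's barrier is 40.4 kcal/mol; in a conductor-like polarizable continuum model of acetonitrile it is 37.4 kcal/mol: the change of medium shifts the barrier by -3.0 kcal/mol. Among the steps counted for the class, 151 in all, the same change of medium shifts the barrier by -2.1 kcal/mol in the median, and by -3.5 kcal/mol to -1.1 kcal/mol in eight of ten; this step belongs to those counted and lies within that span. For a further step that belongs to this class, take 2.1 kcal/mol off its barrier in the gas phase to estimate the one in the conductor-like model of acetonitrile, plus or minus 1.4 kcal/mol, the farthest that the span runs from its median; no error of a continuum model is in that margin, only the spread of the shift; at 1.4 kcal/mol the margin is over half of the median's 2.1 kcal/mol: the rule says which way the barrier shifts rather than how far. This step's barrier by the rule is 40.4 kcal/mol less 2.1 kcal/mol, which is 38.3 kcal/mol; computed in the conductor-like model of acetonitrile, the barrier is 37.4 kcal/mol, and that leaves 0.9 kcal/mol, inside the margin; without the 2.1 kcal/mol of the rule the gap is 3.0 kcal/mol.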